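Bonds to make and break, straight off the labels in `CC[C:2]([N-:6][N+:8]#[C:4]C)=[O:1]>>CC[c:2]1[n:6][n:8][c:4](C)[o:1]1`: C4-O1 forms, and that is the one new bond between the reacting atoms.

The step drawn here, read from left to right, is a ring closure of an N-acyl nitrile imine to a 1,3,4-oxadiazole.

Now the reactant, atom by atom, for when I come back to this. It is an open chain, and the reacting atoms run O1, C2, N6, N8, C4 along it. O1 is the carbonyl oxygen, double-bonded to C2. C2 is the carbonyl carbon: it carries the ethyl group, attached through that group's methylene carbon, and it is joined to N6 by a single bond. N6 has the formal negative charge and N8 the formal positive charge. N8 is triply bonded to C4, and C4 carries the methyl group. So O1 and C4 are the two ends of the reacting chain, and the new bond ties one end to the other.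

The drawn product is a neutral five-membered ring with one oxygen, two nitrogens and two carbons in it. Written with localised double bonds, it tells me what else has to change. C2-O1 drops to a single bond. N6-C2 rises to a double bond. C4-N8 goes from a triple bond to a double bond. As drawn, nothing breaks outright: apart from the new bond, all three changes are changes of bond order. Nothing leaves and no hydrogen moves, so reactant and product are isomers.

Substituents, as drawn: the ethyl group stays on C2 and the methyl group stays on C4, and both come through the step untouched. Those are the only groups on the reacting atoms. N6 and N8 carry no substituent on either side of the arrow, and they stay joined to each other. In the product, O1 sits between C2 and C4, and the formal charges on N6 and N8 are gone.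

Counted from the minimum at the reactant end of the path, the energies are electronic, at B3LYP-D3(BJ)/def2-SVP in the gas phase; how far a bond has come is measured by the share made of its change in Wiberg bond order from end to end of the path. The barrier comes to 6.9 kcal/mol, the reaction energy to -32.1 kcal/mol. The saddle point in numbers: C4-O1 2.33 Å (bond order 0.20). The 97 steps of its class, computed alike, have a median of 16% for how far the forming bond has come at the saddle point, and eight of ten lie between 15% and 17%; here it is 15%: this step lies at the lower edge of that span, within a point of its end. Up to a reaction energy of -31.8 kcal/mol, their median, these steps make up the more downhill half, with saddle points at a median of 16%; the other half at 16%: within a point of each other: in this class the two halves do not part; this step is of the more downhill half. Three classes, computed alike and ordered by their median reaction energies, each with that median and, behind it, the median of how far the bonds have come at its saddle points: a 1,3-dipolar cycloaddition of an azomethine ylide to an alkyne, 126 steps: -67.5 kcal/mol, 21%; this step's class, 97 steps: -31.8 kcal/mol, 16%; a four-centre beta-elimination of a 2-substituted ethylsilane, 81 steps: -6.6 kcal/mol, 54%. Eight of ten or more of the steps of this step's class keep within one point of its median; allow for as much on a next step of the class. With the geometries unchanged, a better level, ωB97M-V/def2-TZVP, gives this step a reaction energy of -40.9 kcal/mol. At ωB97M-V/def2-TZVP the median reaction energy for this step's class would be about -41 kcal/mol in place of -31.8 kcal/mol.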